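Which number is the barrier of this step, when one saddle point can be quoted in several ways?

Start with the ring of five reacting atoms in `FC(F)(F)[C:3]#[N+:5][O-:1].N#CC[N:6]=[CH2:7]>>N#CC[N:6]1[C:3](C(F)(F)F)=[N:5][O:1][CH2:7]1`: O1, N5 and C3 come from the one molecule, N6 and C7 from the other. Two bonds form, C3-N6 and O1-C7, and these close the ring. N6-C7 drops to a single bond, and C3-N5 drops from a triple to a double bond. The trifluoromethyl group stays on C3, and the cyano-bearing chain stays on N6.

As drawn, from left to right, this step is a 1,3-dipolar cycloaddition of a nitrile oxide to an imine.

Two questions are open. How high does the saddle point stand above the two separated molecules? And how does that height respond when we change the kind of energy, and then the level?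

Let us fix a starting convention: what follows is electronic energy at ωB97M-V/def2-TZVP on geometries from B3LYP-D3(BJ)/def2-SVP in the gas phase wherever nothing else is named, with each barrier counted from the separated molecules. On that footing, the step has a barrier in electronic energy above the separated molecules at ωB97M-V/def2-TZVP//B3LYP-D3(BJ)/def2-SVP in the gas phase that comes to 11.9 kcal/mol.

Now go through the kinds of energy one at a time. With the zero-point term included, the step has a barrier in electronic energy with zero-point energy above the separated molecules at ωB97M-V/def2-TZVP//B3LYP-D3(BJ)/def2-SVP in the gas phase that comes to 12.6 kcal/mol. Going from electronic energy to electronic energy with zero-point energy at B3LYP-D3(BJ)/def2-SVP in the gas phase moves the barrier, counted from the separated molecules, by 0.7 kcal/mol, which counts as about the same. In enthalpy, the step shows a barrier in enthalpy above the separated molecules at ωB97M-V/def2-TZVP//B3LYP-D3(BJ)/def2-SVP in the gas phase that comes to 12.1 kcal/mol.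

The free energy of activation is the free-energy difference between the saddle point, with its reaction mode left out, and the separated reactants, at a stated temperature and standard state.

Here the step shows a barrier in free energy (harmonic, 1 atm) above the separated molecules at ωB97M-V/def2-TZVP//B3LYP-D3(BJ)/def2-SVP in the gas phase that comes to 25.5 kcal/mol. Going from electronic energy to free energy (harmonic, 1 atm) at B3LYP-D3(BJ)/def2-SVP in the gas phase raises the barrier, counted from the separated molecules, by 13.6 kcal/mol. The treatment of the low modes comes next, and it gives a barrier in free energy (low modes after Grimme, 1 atm) above the separated molecules at ωB97M-V/def2-TZVP//B3LYP-D3(BJ)/def2-SVP in the gas phase that comes to 26.0 kcal/mol. A change of standard state on the harmonic treatment gives a barrier in free energy (harmonic, 1 M) above the separated molecules at ωB97M-V/def2-TZVP//B3LYP-D3(BJ)/def2-SVP in the gas phase that comes to 23.6 kcal/mol. With both changes in place, the step has a barrier in free energy (low modes after Grimme, 1 M) above the separated molecules at ωB97M-V/def2-TZVP//B3LYP-D3(BJ)/def2-SVP in the gas phase that comes to 24.1 kcal/mol.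

Now keep the geometries and change the method of the single-point energy. The barrier in electronic energy above the separated molecules in the gas phase, always with the saddle point and the minima on both sides as optimised at B3LYP-D3(BJ)/def2-SVP, comes to 6.5 kcal/mol at B3LYP-D3(BJ)/def2-SVP, 13.6 kcal/mol at M06-2X/def2-TZVP, 7.0 kcal/mol at PBE0-D3(BJ)/def2-SVP, 11.1 kcal/mol at ωB97X-D/6-311+G(d,p) and 11.9 kcal/mol at ωB97M-V/def2-TZVP. Each of these can be set against the level that produced the geometries. To begin, in electronic energy in the gas phase, the change from B3LYP-D3(BJ)/def2-SVP to PBE0-D3(BJ)/def2-SVP//B3LYP-D3(BJ)/def2-SVP moves the barrier, counted from the separated molecules, by 0.5 kcal/mol, which counts as about the same. Next, in electronic energy in the gas phase, the change from B3LYP-D3(BJ)/def2-SVP to ωB97X-D/6-311+G(d,p)//B3LYP-D3(BJ)/def2-SVP raises the barrier, counted from the separated molecules, by 4.6 kcal/mol. Then, in electronic energy in the gas phase, the change from B3LYP-D3(BJ)/def2-SVP to M06-2X/def2-TZVP//B3LYP-D3(BJ)/def2-SVP raises the barrier, counted from the separated molecules, by 7.1 kcal/mol.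

Where does the step lead? The path has a -33.9 kcal/mol reaction energy in electronic energy between the minima at the two ends of the path at B3LYP-D3(BJ)/def2-SVP in the gas phase. It also has a -41.3 kcal/mol reaction energy in electronic energy between the minima at the two ends of the path at ωB97M-V/def2-TZVP//B3LYP-D3(BJ)/def2-SVP in the gas phase.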